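Let us begin with what the forecaster has on the board and what it lacks. It has the two drawn molecules, the list of bonds that change, and the question; it has no energy, no length and no geometry. To fix our names, partner A is `Cc1ccc([N:5]=[N+:9]=[N-:7])cc1`, which bears N5, N7 and N9, and partner B is `[CH2:3]=[CH:8]COC`, which bears C3 and C8. On the drawing the three nitrogens of partner A run in a row from the tolyl ring, N5 bound to the ring, N9 in the middle, N7 at the open end. Partner B has a double bond between C8, which carries the methoxymethyl group, and C3, the methylene end. N5-C8 forms and N7-C3 forms, so a ring of five atoms closes, giving `COC[C@@H]1CN=NN1c1ccc(C)cc1`.

Now the forecast itself. The forecaster reasoned that neither partner would be strongly activated. It reasoned that the methoxymethyl group should perturb the alkene only weakly through its saturated link, and that the methyl group on the ring should be only a mild donor. The forecaster concluded that the barrier should be that of a plain cycloaddition of its kind. On the geometry, the forecaster expected N7-C3 to be the shorter of the two new contacts, since it thought C3 the unencumbered carbon and N7 the more reactive end. The forecaster judged that both contacts would still be stretched beyond their final lengths and that the row of nitrogens would still be incompletely bent. It concluded that the transition state should be central.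

We turn to the calculation, and we take the geometry at the saddle point as our starting question. For the bond at the ring-bearing nitrogen, the calculation gives N5-C8 measuring 2.19 Å at the transition state; the forecast of 2.35 Å for N5-C8 was 0.16 Å too long. For the bond at the open end of partner A, it gives N7-C3 measuring 2.09 Å; the forecast of 2.15 Å for N7-C3 was 0.06 Å too long, which counts as a hit. For scale, the finished ring has N5-C8 measuring 1.47 Å at the product end of the path and N7-C3 measuring 1.48 Å.

How far have the bonds come at that point? A word on the bookkeeping: the bond orders are of Wiberg's kind, in the IAO basis and the charges are IAO charges, at B3LYP-D3(BJ)/def2-SVP. By that count, N5-C8 has made 32% of its change in bond order at the transition state, and N7-C3 has made 39% of its change in bond order. Over the pair, the two forming bonds have made 36% of their change in bond order on average. Inside the two partners the calculation finds C8-C3 with a bond order of 1.54 and N5-N9 with a bond order of 1.40. On where the saddle point lies along the path: the blind forecast that the transition state would be central does not hold: the saddle point is early.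

What remains is the height of the climb, and here we need a convention: barriers are counted from the complex of the two partners; unless something else is named they are given in electronic energy, in the gas phase, at ωB97M-V/def2-TZVP//B3LYP-D3(BJ)/def2-SVP. We can ask what the climb is made of, counted for this purpose from the separated molecules: the 21.6 kcal/mol of electronic energy to distort partner A, the 8.6 kcal/mol of electronic energy to distort partner B and the electronic interaction energy of -18.7 kcal/mol between them add up to the barrier of 11.5 kcal/mol in electronic energy above the separated molecules at B3LYP-D3(BJ)/def2-SVP in the gas phase. Then the number that was asked for. From the complex, the calculation gives a 22.8 kcal/mol barrier in electronic energy above the complex of the two partners at ωB97M-V/def2-TZVP//B3LYP-D3(BJ)/def2-SVP in the gas phase; the blind forecast of 23.0 kcal/mol for the barrier in electronic energy above the complex of the two partners at ωB97M-V/def2-TZVP//B3LYP-D3(BJ)/def2-SVP in the gas phase was 0.2 kcal/mol too high, which counts as a hit.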